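Which bonds have to be made and broken, named by their atom labels, in `O=[C:1](CCO)[O:4][CH3:9]>>[O:4]=[CH2:9].O=[CH:1]CCO`? This step is classed by the bonds that change in it: a carbon-hydrogen bond forms, a carbon-hydrogen bond breaks, a carbon-oxygen bond breaks and a carbon-oxygen single bond becomes a double bond; the other members are steps that start from one molecule, taken from two public data sets and computed anew, that share this pattern. Membership goes by the changing bonds and by which of them share an atom, not by what else the molecule bears; the largest member has 9 non-hydrogen atoms.

What is the reactant? It is a methyl ester, one molecule with no formal charge on any atom. C1 is the carbonyl carbon: it bears a doubly bonded oxygen, the single-bonded O4 and a chain of two methylene groups that ends in a hydroxyl group. O4 joins C1 to C9, the methyl carbon, and H9 is one of the three hydrogens on C9.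

Which bonds change at these atoms? C9-H9 breaks and C1-H9 forms, so H9 ends up on C1. O4-C1 breaks in the same step. At the saddle point the reacting atoms C1, O4, C9 and H9 make a ring of four atoms.

What stands at the end of the step? There are two molecules. C9-O4 rises to a double bond, and C9 now bears two hydrogens: this is formaldehyde. C1 now bears the former H9, its doubly bonded oxygen and the chain with its hydroxyl group: this is an aldehyde.

The two barriers told here count from the minimum at the reactant end of the path; in this class one molecule passes through the saddle point; all at B3LYP-D3(BJ)/def2-SVP in the gas phase, the geometries and harmonic frequencies too. Vibrations keep half a quantum each even at absolute zero: the zero-point energy; its change on the way to the saddle point goes into the barrier. This step's barrier is 80.8 kcal/mol in electronic energy and 76.9 kcal/mol with zero-point energy: a correction of -3.9 kcal/mol. Among 63 steps of this class the correction runs from -5.5 kcal/mol to -3.4 kcal/mol in four cases of five, with -4.3 kcal/mol as its median; the step told here lies inside that range. With only the electronic barrier of a further step in hand: take off 4.3 kcal/mol, keep 1.2 kcal/mol as margin; at least four of five counted steps lay inside. On this step the rule predicts 76.5 kcal/mol, the calculation finds 76.9 kcal/mol, 0.4 kcal/mol away, inside the margin.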